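In `CC(C)(C)C[CH2:1][C:5](=O)[CH:6]=[N+:7]=[N-:4]>>CC(C)(C)C[CH2:1][CH:6]=[C:5]=O.[N:7]#[N:4]`, the bond C1-C6 has to be made, and the bonds C1-C5 and C6-N7 have to be broken. One bond forms and two break.

What does the reactant contain? Read along the chain: a tert-butyl group, a methylene, then the methylene C1, then the carbonyl carbon C5, then C6, which carries one hydrogen and the diazo group. C6 is joined to N7, and N7 is joined to the terminal N4. As drawn, N7 bears the formal plus charge and N4 the formal minus charge.

What becomes of the alkyl chain? C1 keeps its methylene neighbour and its two hydrogens, and exchanges C5 for C6 as its partner. The chain stands on C5 in the reactant and on C6 in the product, and the link between C5 and C6 stays intact.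

What becomes of C5? In the reactant it has three neighbours: C1, C6 and the oxygen. In the product it has two: C6 and the oxygen. C5-C6 rises to a double bond, and the oxygen stays on C5 with its own double bond. The result is the ketene `CC(C)(C)CCC=C=O`.

What becomes of C6? It has three neighbours on both sides of the arrow. The hydrogen and C5 remain, and C1 takes the place of N7.

What becomes of the two nitrogens? N7 and N4 leave as `N#N`, and their link is drawn double in the reactant and triple in the product. Neither product bears a formal charge, and one molecule has become two.

How high is the barrier to this step?

Energies are electronic, at B3LYP-D3(BJ)/def2-SVP; the barrier is counted from the minimum at the reactant end of the path; each number in a solvent rests on single points at the gas-phase geometries and is set against the gas phase; 0.5 kcal/mol or less counts as about the same. The calculation finds a barrier of 43.7 kcal/mol in the gas phase for this step.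

Acetonitrile lowers the barrier by 0.7 kcal/mol in the conductor-like model and lowers it by 0.1 kcal/mol in SMD: the second counts as about the same as in the gas phase. Toluene lowers the barrier by 0.5 kcal/mol in the conductor-like model and raises it by 0.7 kcal/mol in SMD: the first counts as about the same as in the gas phase. Between the two solvents in the conductor-like model the barrier differs by 0.2 kcal/mol, which counts as about the same.

The charges are IAO charges. The labelled atoms are the methylene carbon C1, the carbonyl carbon C5, the diazo carbon C6 and the two nitrogens N7 and N4; at them C1-C6 forms, C1-C5 and C6-N7 break, C5-C6 rises to a double bond, and N7-N4 goes from a drawn double bond to a drawn triple bond. The labelled atoms bear 0.37 e less charge, whatever its sign, at the transition state than at the reactant end of the path. Take 100 steps computed alike whose labelled atoms bear over 0.10 e less charge, signs aside, at the transition state: acetonitrile in the conductor-like model lowers the barrier in 31 of them, leaves it about the same in 36 and raises it in 33; this step is among the 31 with the lower barrier; in SMD acetonitrile leaves this step's barrier about the same. This step's gas-phase barrier is better taken from ωB97M-V/def2-TZVP, which on the same geometries gives 33.5 kcal/mol.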